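What do the drawn structures say before any energy is asked for? The diene `[CH2:8]=[CH:4][C:5](=[CH2:3])Br` carries a bromine on the inner carbon C5, between the methylene end C3 and the carbon C4, which leads on to the other methylene end C8. The aldehyde `[O:6]=[CH:1]C1CC1` carries a cyclopropyl ring on the carbonyl carbon C1, which is double-bonded to O6. In the product `Br[C:5]1=[CH:4][CH2:8][C@@H:1](C2CC2)[O:6][CH2:3]1` the bond C8-C1 forms and the bond C3-O6 forms. C4-C5 rises to a double bond, while C8-C4, C5-C3 and C1-O6 each drops to a single bond. At the transition state the reacting atoms form a ring of six atoms, in the exo shape.

How high should the climb be? The forecaster reasoned that a carbonyl group without an acid to help it would be a poor partner for such a diene. It reasoned that the bromine and the cyclopropyl group would do nothing to speed the step, so it expected a barrier above that of an all-carbon cycloaddition. For the reaction energy the forecaster argued that giving up a carbonyl double bond would pay back less than giving up a carbon-carbon one, so the release should be smaller than in the all-carbon case.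

A number needs its convention: energies are given in electronic energy at ωB97M-V/def2-TZVP//B3LYP-D3(BJ)/def2-SVP in the gas phase, unless something else is named, and a barrier is counted from the separated molecules. The saddle point then stands at a barrier in electronic energy above the separated molecules at ωB97M-V/def2-TZVP//B3LYP-D3(BJ)/def2-SVP in the gas phase that comes to 30.8 kcal/mol. On the height of the climb, the blind forecast of 27.0 kcal/mol for the barrier in electronic energy above the separated molecules at ωB97M-V/def2-TZVP//B3LYP-D3(BJ)/def2-SVP in the gas phase came out 3.8 kcal/mol too low. Across the whole step the calculation finds a reaction energy of -25.5 kcal/mol in electronic energy between the separate, relaxed molecules of the two sides at ωB97M-V/def2-TZVP//B3LYP-D3(BJ)/def2-SVP in the gas phase. The blind forecast of -17.0 kcal/mol for the reaction energy in electronic energy between the separate, relaxed molecules of the two sides at ωB97M-V/def2-TZVP//B3LYP-D3(BJ)/def2-SVP in the gas phase came out 8.5 kcal/mol too high.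

What does the same saddle point cost in other kinds of energy? To begin with the vibrations, going from electronic energy to electronic energy with zero-point energy at B3LYP-D3(BJ)/def2-SVP in the gas phase raises the barrier, counted from the separated molecules, by 1.7 kcal/mol. One kind further, going from electronic energy to enthalpy at B3LYP-D3(BJ)/def2-SVP in the gas phase moves the barrier, counted from the separated molecules, by 0.8 kcal/mol, which counts as about the same. The free energy comes next: going from electronic energy to free energy (harmonic, 1 atm) at B3LYP-D3(BJ)/def2-SVP in the gas phase raises the barrier, counted from the separated molecules, by 14.5 kcal/mol. With the low modes treated separately, the result is a barrier in free energy (low modes after Grimme, 1 atm) above the separated molecules at ωB97M-V/def2-TZVP//B3LYP-D3(BJ)/def2-SVP in the gas phase that comes to 46.1 kcal/mol. The standard state of a free energy for dissolved species is a fixed concentration of each species, where that of a gas is a fixed pressure. Under that convention the computed value is a barrier in free energy (low modes after Grimme, 1 M) above the separated molecules at ωB97M-V/def2-TZVP//B3LYP-D3(BJ)/def2-SVP in the gas phase that comes to 44.2 kcal/mol.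

From where is all this counted? The two partners can also form a complex, and from there the optimised structures give a barrier in electronic energy above the complex of the two partners at ωB97M-V/def2-TZVP//B3LYP-D3(BJ)/def2-SVP in the gas phase that comes to 32.8 kcal/mol. As to the distance between the two zeros, counted from the complex of the two partners the barrier in electronic energy at B3LYP-D3(BJ)/def2-SVP in the gas phase is 3.0 kcal/mol higher than counted from the separated molecules. One caution: in a basis of this size each partner borrows the other's basis functions once the two are close, which lowers the complex and the transition state by a few kcal/mol against the separated molecules (basis-set superposition).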